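`COC(=O)C[c:9]1[n:4][n:11][cH:3][n:1][n:6]1.[CH:10]#[CH:7]>>COC(=O)C[C@@:9]12[N:4]=[N:11][C@@H:3]([N:1]=[N:6]1)[CH:7]=[CH:10]2`

`COC(=O)C[c:9]1[n:4][n:11][cH:3][n:1][n:6]1.C[C:7]#[CH:10]>>COC(=O)C[C@@:9]12[N:4]=[N:11][C@@H:3]([N:1]=[N:6]1)[C:7](C)=[CH:10]2`

Each of the two reactions drawn here, read from left to right, is a Diels-Alder reaction of an azine with an alkyne.

The hydrogen member and the methyl member share one azine, a tetrazine: a six-membered ring of four nitrogen atoms and two carbon atoms, in the order C9, N4, N11, C3, N1, N6. C3 carries a hydrogen atom, and C9 carries a methylene carbon bonded to a methyl ester group. C9 and C3 stand opposite each other in the ring. In both members the alkyne bridges these two ring atoms through its carbons C10 and C7: C9-C10 forms and C3-C7 forms. No bond breaks as drawn. C9-N4, C9-N6, N1-C3 and N11-C3 each drop to a single bond, N4-N11 and N6-N1 each rise to a double bond, and C10-C7 drops to a double bond. The alkyne of the hydrogen member is ethyne, with a hydrogen atom on C7 and another on C10. The alkyne of the methyl member is propyne, with a methyl group in place of the hydrogen atom on C7. That group sits directly on C7, an atom that gains a bond. Each product is bicyclic: the bridgeheads C9 and C3 are linked by three two-atom bridges, N4-N11, N6-N1 and C10-C7, each a double bond.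

The level B3LYP-D3(BJ)/def2-SVP and the gas phase apply to every barrier here; gaps of 1.0 kcal/mol or less are left uncalled; either member's barrier starts from the separated molecules; each structure is optimised at B3LYP-D3(BJ)/def2-SVP, and the harmonic frequencies are computed on it at the same level; for the free energies every molecule counts as an ideal gas at 1 atm and 298.15 K; from two separated molecules a barrier in free energy also counts the free motion that is lost when the two move as one at the saddle point, which the electronic energy leaves out.

In electronic energy the calculation gives 11.1 kcal/mol for the hydrogen member and 11.5 kcal/mol for the methyl member; at 0.4 kcal/mol apart the two are too close to call.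

The hydrogen member comes to a barrier of 24.4 kcal/mol in free energy, the methyl member to one of 26.1 kcal/mol: the hydrogen member has the lower barrier, by 1.7 kcal/mol.

From electronic energy to free energy the hydrogen member's barrier moves by +13.3 kcal/mol and the methyl member's by +14.6 kcal/mol; the gap between the two, counted as the methyl member's barrier less the hydrogen member's, changes from +0.4 kcal/mol to +1.7 kcal/mol, by 1.3 kcal/mol.

Taking the counted pairs of the class together, 50 pairs of 50 reactions, a single barrier moves by a median of 13.6 kcal/mol, the gap of a pair by a median of 1.3 kcal/mol, signs left aside; eight of ten gaps stay within 1.7 kcal/mol; of the 22 pairs whose gap is called in electronic energy, the order in free energy is the same in 13, the reverse in none and too close to call in 9; this pair is among those counted.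

For a further pair of this class, the gap in free energy is estimated as the gap in electronic energy, plus or minus 1.7 kcal/mol in eight cases of ten; the barriers themselves move at least twice as far: 13.6 kcal/mol in the median against 1.3 kcal/mol; these numbers are on the change of the kind of energy alone, not on how true the harmonic treatment is.

Here the gap moves by 1.3 kcal/mol, which is within the allowance of 1.7 kcal/mol; and an order that cannot be called in electronic energy is called in free energy: the lower barrier is the hydrogen member's.

How often such an estimate holds was counted on some computed cases of the class; for further cases it may hold less often.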